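The forecaster had before it only the two drawn molecules, the list of bonds that change, the method and the question; no energy, length or bond order of the calculation was available to it. The drawn reaction is `COc1ccc([N:8]=[N+:7]=[N-:6])cc1.C/[CH:4]=[CH:2]/C=O>>COc1ccc([N:8]2[N:7]=[N:6][C@@H:4](C)[C@@H:2]2C=O)cc1`. In the naming used below, partner A is `COc1ccc([N:8]=[N+:7]=[N-:6])cc1`, which bears N6, N7 and N8, and partner B is `C/[CH:4]=[CH:2]/C=O`, which bears C2 and C4. The three nitrogen atoms stand in a chain on the ring carbon opposite the methoxy group, with N8 attached to the ring and N6 at the open end. In the other molecule C4 carries the methyl group and C2 carries the aldehyde group. N8-C2 forms and N6-C4 forms, so a ring of five atoms closes, made of N8, N7, N6, C4 and C2.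

The forecaster reasoned that the methoxy group would push electron density into the nitrogen chain and, mistakenly, that this would make N6 its nucleophilic end, which in an azide is the substituted nitrogen, here N8. It reasoned that the aldehyde group would draw density out of the double bond and leave C4 as the electrophilic carbon. The contact of N6 with C4 was therefore expected to be the tighter of the two at the saddle point, and the contact of N8 with C2 was expected to be the longer one. For the barrier, the forecaster argued that bending the nitrogen chain, giving up the conjugation of the double bond with the aldehyde group and the methyl group on the attacked carbon would all add to the cost. It thought that the two substituents would take some of that cost away again. The forecaster judged that two long forming bonds and partners of small geometric change would place the transition state centrally.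

The geometry comes before the energies. The optimised saddle point, with the aldehyde carbonyl group s-trans to the reacting double bond, has an N8-C2 distance of 2.16 Å at the transition state. On this distance, the forecast of 2.32 Å for N8-C2 was 0.16 Å too long. The other contact of the ring shows an N6-C4 distance of 2.02 Å. The forecast of 2.12 Å for N6-C4 was 0.10 Å too long, which counts as a hit.

An energy needs its convention stated: the level is ωB97M-V/def2-TZVP//B3LYP-D3(BJ)/def2-SVP in the gas phase and the energies are given in electronic energy, unless something else is named; a barrier is counted from the separated molecules. The geometry method by itself yields a barrier in electronic energy above the separated molecules at B3LYP-D3(BJ)/def2-SVP in the gas phase that comes to 12.8 kcal/mol. The climb to the saddle point is then obtained as a barrier in electronic energy above the separated molecules at ωB97M-V/def2-TZVP//B3LYP-D3(BJ)/def2-SVP in the gas phase that comes to 19.1 kcal/mol. As to the height, the blind forecast of 20.0 kcal/mol for the barrier in electronic energy above the separated molecules at ωB97M-V/def2-TZVP//B3LYP-D3(BJ)/def2-SVP in the gas phase was 0.9 kcal/mol too high, which counts as a hit.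

What remains is where the saddle point lies between the two ends of the path. For this question charges are IAO charges and bond orders are Wiberg bond orders in the IAO basis, at B3LYP-D3(BJ)/def2-SVP. By that count, N8-C2 has made 32% of its change in bond order at the transition state, and N6-C4 has made 44% of its change in bond order. In the calculation, the two forming bonds have made 38% of their change in bond order on average. Regarding the position, the blind forecast that the transition state would be central does not hold: the saddle point is early.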